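In `C[C:9][O:3]C.C[SiH:5](C)c1ccoc1>>C[C@@H:9]([O:3]C)[Si:5](C)(C)c1ccoc1`, the bonds C9-Si5 and C9-H5 have to be made and Si5-H5 has to be broken. As drawn, from left to right, this step is an insertion of a singlet carbene into the Si-H bond of a hydrosilane. Two molecules stand on the left. In the carbene, C9 is bonded to two atoms and bears no hydrogen: its substituents are a methyl group and the methoxy oxygen O3, whose other bond goes to a second methyl group. The hydrosilane has Si5 at its centre, with four bonds: two to methyl groups, one to H5 and one to a carbon of a furan ring. That ring has five atoms, one of them oxygen, and one ring carbon lies between the oxygen and the carbon that bears Si5. One molecule stands on the right, a one-to-one adduct with every atom of both reactants in it. H5 passes from Si5 to C9, and C9 takes its place on Si5. In the product, C9 bears four different substituents, namely a methyl group, O3, Si5 and the former H5, and it is drawn as a stereocentre with one defined configuration. Neither reactant has a stereocentre as drawn. All energies are electronic energies in the gas phase; reaction energies are differences between the separate, relaxed molecules of the two sides; the geometries come from B3LYP-D3(BJ)/def2-SVP and stay the same at both levels. At B3LYP-D3(BJ)/def2-SVP this step's reaction energy is -77.0 kcal/mol; at ωB97M-V/def2-TZVP it is -73.2 kcal/mol; that is a shift of +3.8 kcal/mol. Over 39 counted steps of this class, the median shift is +2.9 kcal/mol and eight of ten fall between +1.6 kcal/mol and +3.8 kcal/mol; this step is among those counted and lies at the upper end of that span. As to a further step of the class, add 2.9 kcal/mol to the value at B3LYP-D3(BJ)/def2-SVP, and the result estimates its reaction energy at ωB97M-V/def2-TZVP, give or take 1.3 kcal/mol (how far the span above reaches from its median); what the margin covers is the shift's spread among the counted steps, not the error of either level. This step by the rule: -77.0 kcal/mol plus 2.9 kcal/mol comes to -74.1 kcal/mol; the calculation at ωB97M-V/def2-TZVP has -73.2 kcal/mol; 0.9 kcal/mol apart, inside the margin.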